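`c1cc([C:1]([CH:3]=[C:8]=[O:9])=[O:6])ccn1.CO[C:4]#[CH:7]`

A pyridine ring sits on the carbonyl carbon C1 and a methoxy group on the alkyne carbon C4 in `c1cc([C:1]([CH:3]=[C:8]=[O:9])=[O:6])ccn1.CO[C:4]#[CH:7]>>CO[c:4]1[o:6][c:1](-c2ccncc2)[cH:3][c:8](=[O:9])[cH:7]1`. The other alkyne carbon, C7, carries a hydrogen. C3 links C1 to the ketene carbon C8, which bears O9.

Which bonds must form? O6-C4 and C8-C7 are the two new bonds. The new ring of the product has six atoms, one of them oxygen. As drawn, from left to right, this step is a [4+2] cycloaddition of an alpha-oxoketene with an alkyne to a 4H-pyran-4-one.

What might one foresee from these structures? The forecaster reasoned that the methoxy group pushed electron density onto C7. It reasoned that C7 would seek C8 as the most electrophilic site of the partner. The forecaster thought that C4 would become the cationic end and be captured by O6. Attack at C8 should need no twisted geometry, and such a step should have an easy climb. The forecaster reasoned that two pi bonds would be traded for two sigma bonds. It expected the conjugated ring to make the step run strongly downhill.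

How high is the saddle point? Barriers are counted from the separated molecules; unless something else is named they are given in electronic energy, in the gas phase, at ωB97M-V/def2-TZVP//B3LYP-D3(BJ)/def2-SVP. The calculation arrives at a 9.0 kcal/mol barrier in electronic energy above the separated molecules at ωB97M-V/def2-TZVP//B3LYP-D3(BJ)/def2-SVP in the gas phase. The blind forecast of 12.0 kcal/mol for the barrier in electronic energy above the separated molecules at ωB97M-V/def2-TZVP//B3LYP-D3(BJ)/def2-SVP in the gas phase lies 3.0 kcal/mol over the calculated value.

What happens to that number when the kind of energy changes? Zero-point energy comes in with a 9.8 kcal/mol barrier in electronic energy with zero-point energy above the separated molecules at ωB97M-V/def2-TZVP//B3LYP-D3(BJ)/def2-SVP in the gas phase. Enthalpy gives a 9.5 kcal/mol barrier in enthalpy above the separated molecules at ωB97M-V/def2-TZVP//B3LYP-D3(BJ)/def2-SVP in the gas phase. For free energy the calculation has a 22.2 kcal/mol barrier in free energy (harmonic, 1 atm) above the separated molecules at ωB97M-V/def2-TZVP//B3LYP-D3(BJ)/def2-SVP in the gas phase.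

The treatment of low modes after Grimme places each vibration's entropy between that of a harmonic oscillator and that of a free rotor, closer to the rotor the softer the vibration, while zero-point energy and enthalpy stay harmonic. That treatment brings a 22.8 kcal/mol barrier in free energy (low modes after Grimme, 1 atm) above the separated molecules at ωB97M-V/def2-TZVP//B3LYP-D3(BJ)/def2-SVP in the gas phase. The other standard state yields a 20.3 kcal/mol barrier in free energy (harmonic, 1 M) above the separated molecules at ωB97M-V/def2-TZVP//B3LYP-D3(BJ)/def2-SVP in the gas phase. Its counterpart is a 20.9 kcal/mol barrier in free energy (low modes after Grimme, 1 M) above the separated molecules at ωB97M-V/def2-TZVP//B3LYP-D3(BJ)/def2-SVP in the gas phase.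

What do other levels make of the same structures? On the geometries optimised at B3LYP-D3(BJ)/def2-SVP, the saddle point's and those of the minima on both sides, the barrier in electronic energy above the separated molecules in the gas phase comes to 2.1 kcal/mol at B3LYP-D3(BJ)/def2-SVP, 7.9 kcal/mol at M06-2X/6-311+G(d,p), 5.5 kcal/mol at M06-2X/6-31G(d), 6.7 kcal/mol at ωB97X-D/def2-SVP and 9.0 kcal/mol at ωB97M-V/def2-TZVP. Taking the levels singly, in electronic energy in the gas phase, the change from B3LYP-D3(BJ)/def2-SVP to M06-2X/6-31G(d)//B3LYP-D3(BJ)/def2-SVP raises the barrier, counted from the separated molecules, by 3.4 kcal/mol. A second comparison: in electronic energy in the gas phase, the change from B3LYP-D3(BJ)/def2-SVP to M06-2X/6-311+G(d,p)//B3LYP-D3(BJ)/def2-SVP raises the barrier, counted from the separated molecules, by 5.8 kcal/mol. A third: in electronic energy in the gas phase, the change from B3LYP-D3(BJ)/def2-SVP to ωB97X-D/def2-SVP//B3LYP-D3(BJ)/def2-SVP raises the barrier, counted from the separated molecules, by 4.6 kcal/mol.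

Where does the step lead? The path has a -64.8 kcal/mol reaction energy in electronic energy between the minima at the two ends of the path at ωB97M-V/def2-TZVP//B3LYP-D3(BJ)/def2-SVP in the gas phase. The geometry's own level has a -68.4 kcal/mol reaction energy in electronic energy between the minima at the two ends of the path at B3LYP-D3(BJ)/def2-SVP in the gas phase. The separate molecules show a -71.4 kcal/mol reaction energy in electronic energy between the separate, relaxed molecules of the two sides at ωB97M-V/def2-TZVP//B3LYP-D3(BJ)/def2-SVP in the gas phase. The blind forecast of -62.0 kcal/mol for the reaction energy in electronic energy between the separate, relaxed molecules of the two sides at ωB97M-V/def2-TZVP//B3LYP-D3(BJ)/def2-SVP in the gas phase lies 9.4 kcal/mol over the calculated value.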